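A methyl group, a hydroxyl group and an amino group sit directly on the four carbons that react in `C/[CH:8]=[C:9](O)/[CH:7]=[CH:4]/N>>C[CH:8]1[C:9](O)=[CH:7][CH:4]1N`. This step is classed by the bonds that change in it: a carbon-carbon bond forms, a carbon-carbon single bond becomes a double bond and two carbon-carbon double bonds become single bonds; the other members are steps that start from one molecule, taken from a public data set and computed anew, that share this pattern. The sorting looks at the changing bonds and at which of them share an atom, at nothing beyond in the molecule; the members hold up to 10 non-hydrogen atoms.

What does each atom carry in the reactant? The reactant is one open chain, a diene whose double bonds are C9-C8 and C7-C4, joined through the single bond C9-C7. C8, one end of the diene, bears the methyl group and one hydrogen. C9 bears the hydroxyl group and C7 one hydrogen. C4, the other end, bears the amino group and one hydrogen.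

Which bonds change? C4-C8 forms, joining the two ends of the diene. C9-C8 drops to a single bond, C7-C4 drops to a single bond, and C9-C7 rises to a double bond. At the saddle point the reacting atoms form a ring of four atoms.

What is new in the product? The product is a ring of four carbons with one double bond. C4 and C8 are now bonded neighbours, each saturated, with a hydrogen and the amino group on C4 and a hydrogen and the methyl group on C8. C9 with its hydroxyl group and C7 with its hydrogen carry the ring's double bond.

Electronic energies in the gas phase, barriers from the minimum at the reactant end of the path; both levels on geometries from B3LYP-D3(BJ)/def2-SVP.

From B3LYP/def2-SVP to B3LYP-D3(BJ)/def2-SVP this step's barrier goes from 34.6 kcal/mol to 33.8 kcal/mol: by -0.8 kcal/mol. That move has a median of -0.5 kcal/mol in its class (388 steps computed alike) and runs from -1.2 kcal/mol to +0.1 kcal/mol in eight of ten: this step lies inside that span. In the median the class hardly moves, by -0.5 kcal/mol: what matters is the allowance; the barrier at B3LYP-D3(BJ)/def2-SVP of a next step computed alike is estimated by its barrier at B3LYP/def2-SVP with the class's median added, give or take 0.7 kcal/mol: eight of ten or more of the counted steps lay inside. Taken as it is, this step's barrier at B3LYP/def2-SVP misses the one at B3LYP-D3(BJ)/def2-SVP by 0.8 kcal/mol; with the median added the sum reads 34.1 kcal/mol and misses by 0.3 kcal/mol: within the allowance. This step is one of the 388 steps counted.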